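`Cl[C:1]1=[C:7](c2ccccn2)[CH2:8][C:3](=[O:2])[CH2:9]1`

Chlorine on C1 and a pyridine ring on C7, attached through the ring carbon next to its nitrogen, are the two substituents in the reaction `Cl[C:1]1=[C:7](c2ccccn2)[CH2:8][C:3](=[O:2])[CH2:9]1>>[O+:2]#[C-:3].Cl[C:1](=[CH2:9])[C:7](c1ccccn1)=[CH2:8]`. C1 and C7 are the two carbons of the alkene in the reactant, and each bears one of these groups and no hydrogen. Next to them stand two methylene carbons, C9 on C1 and C8 on C7, and both of these are bonded to the carbonyl carbon C3, which carries O2. The reactant is a cyclic ketone with a five-membered carbon ring. C9-C3 and C8-C3 break in this step, which opens the ring and releases C3 with O2 as carbon monoxide; C3-O2 is drawn there as a triple bond, with a positive formal charge on O2 and a negative one on C3. C9-C1 and C7-C8 each rise to a double bond, with C9 and C8 as methylene ends, and C1-C7 drops to a single bond between them, which gives the open-chain diene.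

32 reactions that we have computed ourselves make up a card (the numbers of one class's reactions, counted together) of this reaction's class: each is, as drawn, a cheletropic loss of carbon monoxide from a cyclic ketone to a diene; all of them start from a 3-cyclopentenone with a chloro, methoxycarbonyl, methyl, phenyl or trifluoromethyl group on one double-bond carbon and an aryl or hetaryl group on the other. From member to member of the card the group on the other double-bond carbon changes. The level is ωB97M-V/def2-TZVP//B3LYP-D3(BJ)/def2-SVP in the gas phase, the energies are electronic, and a barrier counts from the minimum at the reactant end of the path. The card's median barrier is 57.3 kcal/mol, and eight of ten of its barriers lie between 55.0 kcal/mol and 58.1 kcal/mol. For a member left out, the estimate by the others' median lies 0.9 kcal/mol from its calculated barrier on the mean; it comes within two kcal/mol for 81% of the members. Without this reaction in the count the card's median, its estimate, is 57.3 kcal/mol. This reaction's calculated barrier is 57.9 kcal/mol. The range of eight in ten of the card's barriers has this one inside it. The estimate is 0.6 kcal/mol too low; this miss is smaller than the card's mean error, 0.9 kcal/mol. The card tells the two breaking bonds by their length: in each of its reactions the shorter one and the longer one; at the saddle point, the card has the shorter breaking bond (C8-C3 here) between 2.07 Å and 2.12 Å in eight of ten reactions and estimates 2.09 Å; calculated: 2.06 Å; the card has the longer breaking bond (C9-C3 here) between 2.13 Å and 2.19 Å in eight of ten reactions and estimates 2.16 Å; calculated: 2.22 Å.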